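Which bonds have to be made and broken in `C[C:5](C)=[C:4]=O.C[Si](C)(C)[C:8]#[CH:2]>>C[Si](C)(C)[C:8]1=[CH:2][C:5](C)(C)[C:4]1=O`, and what barrier does this step carry?

The step drawn here, read from left to right, is a [2+2] cycloaddition of a ketene with an alkyne to a cyclobutenone.

Two bonds have to be made: C5-C2 and C4-C8. Neither exists in the starting molecules, and each joins a carbon of the ketene to a carbon of the alkyne. Nothing has to be broken outright, as every atom stays attached to the neighbours it started with. Two multiple bonds give up order instead. C5-C4, the carbon-carbon double bond of the ketene, drops to a single bond. C8-C2, the triple bond of the alkyne, ends as a double bond.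

Now look at what sits on these four carbons. In the ketene, C4 stands between C5 and the oxygen and is double-bonded to both, with no further substituent. C5 carries two methyl groups. In the alkyne, C8 carries a trimethylsilyl group, and C2 is the terminal carbon with one hydrogen. The new bonds pair these atoms crosswise: C5, with its two methyl groups, is joined to C2, with its hydrogen, and C4, with its oxygen, is joined to C8, with its silyl group.

What is new in the product is a four-membered ring of C4, C5, C2 and C8. C4 is now a ring ketone carbon, and C5 is a ring carbon bearing both methyl groups.

Counted from the separated molecules: electronic energies, gas phase, geometries from B3LYP-D3(BJ)/def2-SVP throughout.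

The barrier of this step: 20.8 kcal/mol at B3LYP-D3(BJ)/def2-SVP; 25.0 kcal/mol at B3LYP-D3(BJ)/def2-TZVP; the move, +4.2 kcal/mol.

For that change the class's median is +2.9 kcal/mol over 51 steps computed alike; eight of ten lie between +2.2 kcal/mol and +3.8 kcal/mol; this step lies over the upper end of that span.

In eight of ten or more of these steps the class's median, added to the barrier at B3LYP-D3(BJ)/def2-SVP, gave the barrier at B3LYP-D3(BJ)/def2-TZVP to within 0.9 kcal/mol: on a next step of the class computed alike allow for that much.

On this step itself 20.8 kcal/mol with the median added gives 23.7 kcal/mol, 1.3 kcal/mol from the 25.0 kcal/mol at B3LYP-D3(BJ)/def2-TZVP: outside that allowance; with nothing added the two barriers lie 4.2 kcal/mol apart; this step is one of the 51 steps counted.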